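`C[Si](C)(C)[C:2]1=[CH:8][C@@H:1](C)[S:3](=O)(=O)[CH2:4]1`

What sits at the reacting atoms, as drawn: C1 carries a methyl group and one hydrogen, C2 a trimethylsilyl group, C8 one hydrogen, C4 two hydrogens, and S3 two oxo oxygens. The whole step: `C[Si](C)(C)[C:2]1=[CH:8][C@@H:1](C)[S:3](=O)(=O)[CH2:4]1>>C[Si](C)(C)[C:2](/[CH:8]=[CH:1]/C)=[CH2:4].O=[S:3]=O`. The step drawn here, read from left to right, is a cheletropic loss of sulfur dioxide from a 3-sulfolene to a diene.

The reactant is a single ring of five atoms, running C1, S3, C4, C2, C8 and back to C1. Its one carbon-carbon double bond is C2-C8, and the silyl-bearing carbon C2 is one end of it. S3 is a sulfone centre, bonded to the ring carbons C1 and C4 and to its two oxygens. The two carbons on sulfur differ: C1 is a methine carbon and a stereocentre, with the methyl group on it, while C4 is a plain methylene. C8 lies between C1 and C2, and C2 lies between C8 and C4, so the ring holds a chain of four carbons, C1, C8, C2, C4, whose two ends are both tied to S3. The silicon is attached at an inner carbon of that chain and the methyl group at one end.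

Both carbon-sulfur bonds break in this step, C1-S3 and C4-S3, and S3 leaves with its two oxygens as sulfur dioxide, `O=S=O`. C1-C8 rises to a double bond, C2-C4 rises to a double bond, and C8-C2 drops to a single bond. The diene `[CH2:4]=[C:2](/[CH:8]=[CH:1]/C)[Si](C)(C)C` is open-chain: C4 is now a terminal methylene, C2 still bears the silyl group, and C1 is no longer a stereocentre, its new double bond drawn with the methyl group trans to C2.

Barriers from the reactant at its lowest located minimum, in electronic energy, in the gas phase, on geometries optimised at B3LYP-D3(BJ)/def2-SVP. -0.3 kcal/mol: by so much this step's barrier moves from B3LYP/def2-SVP, 19.1 kcal/mol, to B3LYP-D3(BJ)/def2-SVP, 18.8 kcal/mol. The 477 steps of its class computed alike show 0.0 kcal/mol in the median for that change, eight of ten between -1.0 kcal/mol and +1.1 kcal/mol: this step lies inside that span. Between B3LYP/def2-SVP and B3LYP-D3(BJ)/def2-SVP the class's median move is small, 0.0 kcal/mol: on a next step of this class computed alike it is the allowance that counts: 1.1 kcal/mol around the barrier at B3LYP/def2-SVP with the median added, as in eight of ten or more of these steps. For this step the sum is 19.1 kcal/mol and the barrier at B3LYP-D3(BJ)/def2-SVP 18.8 kcal/mol: 0.3 kcal/mol apart, within the allowance. This step's barrier is better taken from ωB97M-V/def2-TZVP, which on the same geometries gives 33.2 kcal/mol.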